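The forecaster's first thought on seeing the structures: it reasoned that a four-carbon conjugated unit would add across the double bond of the nitro compound in a single ring-closing event. Before going further I want the atoms straight. The full labelled reaction is `C[C:5]([CH:1]=[CH2:7])=[CH2:2].C[C:8]([N+](=O)[O-])=[CH2:9]>>C[C:5]1=[CH:1][CH2:7][CH2:9][C@@:8](C)([N+](=O)[O-])[CH2:2]1`, and partner A is `[CH2:7]=[CH:1][C:5](=[CH2:2])C`, which bears C1, C2, C5 and C7, and partner B is `[CH2:9]=[C:8](C)[N+](=O)[O-]`, which bears C8 and C9. Reading the drawing: C7 and C2 are the two methylene ends of partner A, with C1 and C5 between them, and C5 bears a methyl group. In partner B, C9 is the methylene end, while C8 bears both the nitro group and a methyl group. C7-C9 forms and C2-C8 forms, giving a six-membered ring in the product. C1-C5 rises to a double bond. C7-C1, C5-C2 and C9-C8 each drop to a single bond.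

Now the reasoning toward the guesses. The forecaster reasoned that the nitro group would pull electron density mainly away from C9, so that C7 should attack there and that this contact should already be fairly tight at the saddle point. The forecaster argued that C8 would end up as a quaternary carbon carrying the developing negative charge, so that its bond to C2 should stay long and weak. For the barrier, the forecaster thought that the nitro group should bring the climb down relative to a plain alkene. It reasoned that the methyl group on C8 would push it back up somewhat, and that loss of conjugation between nitro group and alkene would add to that. The forecaster judged that both new bonds would still be long and that the pi systems would only be starting to reorganise, so it expected a saddle point lying on the reactant side of the path.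

On to what the calculation has. Geometry comes before anything else. The reacting atoms make a ring of six atoms at the endo saddle point, which has a single imaginary frequency of 436i cm-1. The optimised structure shows a C7-C9 distance of 2.08 Å at the transition state. The forecast of 2.15 Å for C7-C9 is 0.07 Å longer than the calculated value and counts as a hit. The other contact comes out as a C2-C8 distance of 2.50 Å. For that second length, the forecast of 2.65 Å for C2-C8 is 0.15 Å longer than the calculated value and counts as a hit. Both bonds end at ordinary values, with a C7-C9 distance of 1.53 Å at the product end of the path and a C2-C8 distance of 1.53 Å.

How far have the bonds come by the saddle point? A note on terms for my later self: by bond order is meant the Wiberg bond order in the IAO basis, by charge the IAO charge, at B3LYP-D3(BJ)/def2-SVP. With that settled, C7-C9 has made 44% of its change in bond order at the transition state, and C2-C8 has made 22% of its change in bond order. Averaging is done for me too: the two forming bonds have made 33% of their change in bond order on average. On where the saddle point sits along the path, the blind forecast that the transition state would be early holds: this is an early transition state.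

A side look at charge flow between the two molecules: partner A has given up 0.16 e of charge at the transition state, and partner B has taken up 0.16 e of charge at the transition state.

Then the energies. The convention for these notes: unless something else is named, an energy here is an enthalpy at ωB97M-V/def2-TZVP on geometries from B3LYP-D3(BJ)/def2-SVP in the gas phase, and a barrier is counted from the separated molecules. Splitting the climb into parts, it takes 18.9 kcal/mol of electronic energy to distort partner A into its transition-state shape at B3LYP-D3(BJ)/def2-SVP in the gas phase. For the other molecule it takes 11.9 kcal/mol of electronic energy to distort partner B into its transition-state shape at B3LYP-D3(BJ)/def2-SVP in the gas phase. Set against these is an electronic interaction energy of -21.7 kcal/mol between the two distorted partners at the transition state at B3LYP-D3(BJ)/def2-SVP in the gas phase. The ring closure as a whole comes with a reaction energy of -46.6 kcal/mol in enthalpy between the separate, relaxed molecules of the two sides at ωB97M-V/def2-TZVP//B3LYP-D3(BJ)/def2-SVP in the gas phase. The number to remember for the climb itself is an 18.2 kcal/mol barrier in enthalpy above the separated molecules at ωB97M-V/def2-TZVP//B3LYP-D3(BJ)/def2-SVP in the gas phase. The blind forecast of 19.0 kcal/mol for the barrier in enthalpy above the separated molecules at ωB97M-V/def2-TZVP//B3LYP-D3(BJ)/def2-SVP in the gas phase lies 0.8 kcal/mol over the calculated value and counts as a hit.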